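`C[C@@:5]1(c2ccncc2)[CH:7]=[CH:3][C:2]1=O`

Which of C2-C5, C2-C3, C3-C7 and C7-C5 have to be made or broken in `C[C@@:5]1(c2ccncc2)[CH:7]=[CH:3][C:2]1=O>>C/[C:5](c1ccncc1)=[CH:7]/[CH:3]=[C:2]=O`?

As drawn, from left to right, this step is an electrocyclic ring opening of a cyclobutenone to a vinylketene.

What stands on the left? A ring of four carbon atoms: C2, C3, C7 and C5. C2 is a ketone carbon, and the ring double bond lies between C3 and C7, each of which carries one hydrogen. C5 bears a methyl group and a pyridine ring, joined through the carbon opposite the ring nitrogen, and it is a stereocentre.

What stands on the right? An open chain with three cumulated and conjugated double bonds in a row of atoms: C5 is doubly bonded to C7, C3 is doubly bonded to C2, and C2 is doubly bonded to its oxygen as well. The ketene end of the chain is C3, C2 and the oxygen.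

Which bonds change? C2-C5 breaks, and the ring is gone. C2-C3 rises to a double bond. C3-C7 drops to a single bond. C7-C5 rises to a double bond. No bond forms between atoms that were unbonded on the left.

What becomes of the stereocentre? C5 has none on the right, where the drawing specifies the geometry of the C7-C5 double bond instead: the pyridine ring stands on the same side as C3, and the methyl group stands opposite.

Each reaction energy is the difference between the minima at the two ends of the path: what the product side has, less what the reactant side has; throughout this class one molecule becomes another; geometries, harmonic frequencies and energies are all computed at B3LYP-D3(BJ)/def2-SVP in the gas phase.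

The correction of this step is -0.8 kcal/mol: its reaction energy is -7.3 kcal/mol in electronic energy and -8.1 kcal/mol with zero-point energy.

Zero-point energy is what vibrations hold even at absolute zero; the number of molecules stays the same, so no free motion is traded for vibration: the correction comes from vibrations that have grown stiffer or softer.

Taking every class together, over 550 computed steps in which one molecule becomes another, none larger than 23 non-hydrogen atoms, +0.3 kcal/mol is the median correction, and from -1.0 kcal/mol to +2.1 kcal/mol lie four in five; for any such step of a class not counted here the electronic reaction energy stands as the estimate; margin 1.8 kcal/mol.

Among 127 counted steps of this class the median correction is -0.9 kcal/mol; -1.3 kcal/mol to -0.5 kcal/mol holds four in five; the step told here stands inside that range.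

For a further step of the class: take 0.9 kcal/mol off its electronic reaction energy to obtain the one with zero-point energy; margin 0.4 kcal/mol, that range's farthest reach from its median; the two margins come from how far the corrections scatter; the error of the level itself is in neither.

This step by the coarser rule: -7.3 kcal/mol unchanged, against -8.1 kcal/mol from the calculation, a gap of 0.8 kcal/mol, inside that rule's margin of 1.8 kcal/mol.

By the class's rule the estimate is -7.3 kcal/mol less 0.9 kcal/mol, or -8.2 kcal/mol: a gap of 0.1 kcal/mol to the computed -8.1 kcal/mol, inside that rule's margin of 0.4 kcal/mol; the nearer estimate is the class's.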